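Look at the groups on the reacting atoms as you read this drawing: `CC(=O)O/[CH:2]=[CH:4]/[CH:6]=[CH2:8].C[C:1](c1ccccc1)=[S:7]>>CC(=O)O[C@H:2]1[CH:4]=[CH:6][CH2:8][S:7][C@:1]1(C)c1ccccc1`. The step drawn here, read from left to right, is a hetero-Diels-Alder reaction of a diene with a thiocarbonyl compound. What does C2 carry? An acetoxy group, bound through its ester oxygen, and one hydrogen. What stands at the other end of that chain? C8, a methylene end. Between them lie C4 and C6, each with one hydrogen, so the molecule is an open chain of four carbons with double bonds at C2-C4 and C6-C8. And the partner? C1 carries a methyl group and a phenyl ring, and its double bond goes to the sulfur atom S7, which has no other substituent: you are looking at a thioketone. What do you find on the product side? One molecule, with a ring of six atoms: C1, C2, C4, C6, C8 and S7. Which bonds are new? Two bonds form. C2-C1 forms between two carbons, and C8-S7 forms between carbon and sulfur. What becomes of the old double bonds? C2-C4 drops to a single bond. C6-C8 drops to a single bond. C1-S7 drops to a single bond. Where is the double bond of the new ring? C4-C6 rises to a double bond. And what is new at the ring carbons? The product is drawn with a fixed configuration at both C1 and C2, two stereocentres that neither starting molecule has.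

By reaction energy is meant the difference between the separate, relaxed molecules of the two sides; the two levels differ in how the energy is computed, not in the structures: the geometries are those of B3LYP-D3(BJ)/def2-SVP; the comparison is of electronic energies in the gas phase. The reaction energy of this step is -18.5 kcal/mol at B3LYP/def2-SVP, -32.4 kcal/mol at B3LYP-D3(BJ)/def2-SVP; the shift is -13.9 kcal/mol. Within the class, over 160 counted steps, the same change of level shifts the reaction energy by -11.5 kcal/mol in the median, by -14.2 kcal/mol to -7.9 kcal/mol in eight of ten; this step is among those counted and lies inside that span. For a further step of this class, the estimate of the reaction energy at B3LYP-D3(BJ)/def2-SVP is the value at B3LYP/def2-SVP less 11.5 kcal/mol, allowing 3.6 kcal/mol, as far as that span reaches from the median; it is the shift's spread that the margin measures: how near either level comes to the true value is another matter. Applied to this step, the rule turns -18.5 kcal/mol into -30.0 kcal/mol (less 11.5 kcal/mol); the value computed at B3LYP-D3(BJ)/def2-SVP is -32.4 kcal/mol, a gap of 2.4 kcal/mol, inside the margin; the rule aside, 13.9 kcal/mol separates the value at B3LYP/def2-SVP from the value at B3LYP-D3(BJ)/def2-SVP.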